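`[CH:7]#[N+:1][S-:5].C1CC[C:9](=[O:3])C1`

Two bonds have to be made, C7-C9 and S5-O3, in the reaction `[CH:7]#[N+:1][S-:5].C1CC[C:9](=[O:3])C1>>C1CC[C:9]2(C1)[CH:7]=[N:1][S:5][O:3]2`. As drawn, from left to right, this step is a 1,3-dipolar cycloaddition of a nitrile sulfide to a carbonyl group. This way round is one of two ways in which these two partners could add; calculation alone does not settle which way such partners take in an experiment. The nitrile sulfide `[CH:7]#[N+:1][S-:5]` is a chain of three heavy atoms: C7 bears one hydrogen and a triple bond to N1, N1 carries the formal positive charge, and S5, at the other end, carries the formal negative charge. Its partner, cyclopentanone `[O:3]=[C:9]1CCCC1`, brings the carbonyl group C9-O3, and C9 stands in a five-membered carbocycle between two methylene groups. C7-N1 drops to a double bond, and C9-O3 drops to a single bond. The product `[CH:7]1=[N:1][S:5][O:3][C:9]12CCCC2` carries no formal charge, and its new five-membered ring runs through C7, N1, S5, O3 and C9. C9 is a member of both rings, the spiro centre, and bears O3 and C7 beside its two methylene groups. As its zero a barrier has the separated molecules; one level serves throughout, B3LYP-D3(BJ)/def2-SVP, and the energies are electronic; a solvent model enters by single points alone, on the geometries optimised in the gas phase. From the gas phase to a conductor-like polarizable continuum model of toluene this step's barrier goes from 18.8 kcal/mol to 20.8 kcal/mol: a change of +2.0 kcal/mol. Looking at all 52 counted steps of this class, eight of ten shifts lie from +1.2 kcal/mol to +2.7 kcal/mol, around a median of +1.9 kcal/mol; this step, itself not counted, lies within that span; most steps that come with a remark of their own, like the one given above, were kept out of such counts. When a further step of the class is taken up, its barrier in the gas phase plus 1.9 kcal/mol stands for the one in the conductor-like model of toluene; the margin on that is 0.8 kcal/mol, the span's greatest distance from the median; the margin is as wide as the shift scatters in the class and says nothing of a model's accuracy. Worked through for this step, 18.8 kcal/mol plus 1.9 kcal/mol equals 20.7 kcal/mol; the calculation in the conductor-like model of toluene gives 20.8 kcal/mol; the gap, 0.1 kcal/mol, lies inside the margin; without the 1.9 kcal/mol of the rule the gap is 2.0 kcal/mol.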